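How far along its path does the saddle point of this step lie, and does the step go with the others of its class?

Start at the reactant end of the path, with every bond still as drawn on the left of this reaction: `CC[C:2](=[C:1]=[O:5])[C:8](C)=[O:7].C[C:3](C(F)(F)F)=[O:9]>>CC[C:2]1=[C:8](C)[O:7][C@:3](C)(C(F)(F)F)[O:9][C:1]1=[O:5]`. As drawn, from left to right, this step is a [4+2] cycloaddition of an alpha-oxoketene with a carbonyl compound to a 1,3-dioxin-4-one.

Take the left side atom by atom. The molecule `CC[C:2](=[C:1]=[O:5])[C:8](C)=[O:7]` is the alpha-oxoketene. Its ketene unit runs O5, C1, C2, with one double bond from C1 to O5 and another from C1 to C2. C2 bears an ethyl group, and its remaining bond goes to C8. C8 is the carbon of an acetyl group: it bears a methyl group and a double bond to O7. The chain O7, C8, C2, C1 is the stretch of four atoms that enters the new ring.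

The other molecule, `C[C:3](=[O:9])C(F)(F)F`, is a ketone, the carbonyl compound of this step. Its C3 has a double bond to O9 and bears a methyl group and a trifluoromethyl group. C3 and O9 are the stretch of two atoms that enters the ring.

Now go through the bonds one at a time. Two bonds form, and each joins one molecule to the other: O7-C3 is a new bond, and C1-O9 is a new bond. Within the alpha-oxoketene, O7-C8 drops to a single bond, and C2-C1 drops to a single bond. C8-C2 rises to a double bond. Within the ketone, C3-O9 drops to a single bond.

That brings us to the right side, `CC[C:2]1=[C:8](C)[O:7][C@:3](C)(C(F)(F)F)[O:9][C:1]1=[O:5]`. Its ring has six atoms: C1, C2, C8, O7, C3 and O9. C2 keeps its ethyl group and C8 keeps its methyl group, and these two carbons now share the ring's double bond. C1 is a ring carbon with O5 drawn on it by a double bond. C3 is now a stereocentre: it is bonded to the ring oxygens O7 and O9, and it still bears its methyl group and its trifluoromethyl group.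

Energies are electronic, at B3LYP-D3(BJ)/def2-SVP in the gas phase, counted from the complex of the two partners; how far a bond has come means the share made of its change in Wiberg bond order between the path's two ends. 11.2 kcal/mol up to the saddle point, -23.1 kcal/mol from end to end of the path. The saddle point has O7-C3 at 2.07 Å (bond order 0.22) and C1-O9 at 2.08 Å (bond order 0.21). On the mean the two forming bonds have come 22% of their way at the saddle point; the 91 steps of its class computed alike show a median of 24%, eight of ten between 21% and 31%: this step lies at the lower edge of that span, within a point of its end. Of these steps the half with a reaction energy of -23.1 kcal/mol or under has its saddle points at a median of 23%, the other half at 27%: in this class the bonds have come less far at the saddle points of the more downhill steps; this step is of the more downhill half. Over 116 classes computed alike the classes' saddle points lie at a median of 27% in the most downhill third of the classes, by their median reaction energies (-107.7 kcal/mol to -31.9 kcal/mol), of 40% in the middle third and of 51% in the third at the uphill end (-6.0 kcal/mol to +37.8 kcal/mol); this step's class, at -23.1 kcal/mol, stands in the middle third; for related steps textbooks know this direction, the more downhill the earlier the saddle point, as the Hammond postulate. Within 7 points of the median of this step's class: there lie eight of ten or more of its steps, and so much a next step of the class has to allow for; less far the more downhill that next step is.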